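Faced with `[CH:4]#[N+:1][NH-:5].C[C:6](C1CCC1)=[CH2:8]>>C[C@:6]1(C2CCC2)[NH:5][N:1]=[CH:4][CH2:8]1`, the forecaster reasoned that the methyl and cyclobutyl groups on C6 should pull the barrier two ways. As drawn, from left to right, this step is a 1,3-dipolar cycloaddition of a nitrile imine to an alkene. Partner A is `[CH:4]#[N+:1][NH-:5]`, which bears N1, C4 and N5, and partner B is `[CH2:8]=[C:6](C)C1CCC1`, which bears C6 and C8.

What can be read off the drawing alone? In partner A, N1 stands between C4 and N5; N1 carries the positive charge, and N5 carries a hydrogen and the negative charge. Partner B has a methylene end at C8, and its other alkene carbon, C6, bears the methyl and the cyclobutyl group. Two bonds form, C4-C8 and N5-C6, so a five-membered ring closes, C4-N1 drops from a triple to a double bond, and C8-C6 drops to a single bond.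

The two groups on C6 were expected to lift the donor orbital of partner B toward the acceptor orbital of partner A, and they were also expected to impede the approach of N5. The forecaster judged that the barrier should carry both effects. The forecaster expected C4-C8 to be the shorter of the two forming bonds at the transition state, with N5-C6 noticeably longer. It reasoned that the carbon end of partner A should be the more reactive terminus, and that C6 should be the harder carbon for N5 to reach. The forecaster argued that two new sigma bonds and a closed five-membered ring should make the step strongly exothermic. It concluded that the transition state should therefore be early, with long forming bonds.

What has to be known to test any of this? To begin with, is there a saddle point at all? The calculation finds a single imaginary frequency of 367i cm-1, and the path has a single stage. Next, where do the reacting atoms stand there? The optimised structure has a C4-C8 distance of 2.27 Å at the transition state; the forecast of 2.22 Å for C4-C8 is 0.05 Å shorter than the calculated value and counts as a hit. The second new bond stands at an N5-C6 distance of 2.53 Å. The forecast of 2.52 Å for N5-C6 is 0.01 Å shorter than the calculated value and counts as a hit. And what are those distances to be set against? The finished ring has a C4-C8 distance of 1.51 Å at the product end of the path and an N5-C6 distance of 1.49 Å.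

A distance still leaves open how much bond exists, and for that question bond orders are needed: the charges are IAO charges and the bond orders are of Wiberg's kind, in the IAO basis, at B3LYP-D3(BJ)/def2-SVP. The saddle point carries a C4-C8 bond order of 0.28 at the transition state and an N5-C6 bond order of 0.17. How much of the road does that amount to? C4-C8 has covered 27% of the way to its product bond order, and N5-C6 has covered 18% of the way to its product bond order. On average the two forming bonds stand at 23% of their change in bond order. The blind forecast that the transition state would be early holds: this is an early transition state. What of the bonds present from the start? The same structure has a C4-N1 bond order of 2.10 at the transition state, a C8-C6 bond order of 1.65 and an N1-N5 bond order of 1.48.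

That leaves the energy, and a convention has to be fixed before any figure means anything: here the level is PBE0-D3(BJ)/def2-TZVP//B3LYP-D3(BJ)/def2-SVP in the gas phase, energies are told in electronic energy and a barrier is measured from the complex of the two partners, save where something else is named. What does the whole step deliver? The calculation reports a reaction energy of -63.1 kcal/mol at PBE0-D3(BJ)/def2-TZVP//B3LYP-D3(BJ)/def2-SVP in the gas phase, in electronic energy, between the minima at the two ends of the path. What does reaching the saddle point cost each partner? The electronic distortion energy of partner A at B3LYP-D3(BJ)/def2-SVP in the gas phase, 11.3 kcal/mol, is larger than that of partner B, 5.0 kcal/mol. Is that cost paid back? The 11.3 kcal/mol of electronic energy to distort partner A, the 5.0 kcal/mol of electronic energy to distort partner B and the electronic interaction energy of -11.3 kcal/mol between them add up to the barrier of 5.0 kcal/mol in electronic energy above the separated molecules at B3LYP-D3(BJ)/def2-SVP in the gas phase. And measured from the complex, how high is the climb? The answer is a barrier of 10.8 kcal/mol at PBE0-D3(BJ)/def2-TZVP//B3LYP-D3(BJ)/def2-SVP in the gas phase, in electronic energy, above the complex of the two partners. The blind forecast of 12.0 kcal/mol for the barrier in electronic energy above the complex of the two partners at PBE0-D3(BJ)/def2-TZVP//B3LYP-D3(BJ)/def2-SVP in the gas phase lies 1.2 kcal/mol over the calculated value and counts as a hit.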